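`Br/[CH:6]=[CH:2]/[CH:3]=[CH2:4].CC[C:1](C=O)=[CH2:8]`

The bonds to make are C4-C8 and C6-C1, in `Br/[CH:6]=[CH:2]/[CH:3]=[CH2:4].CC[C:1](C=O)=[CH2:8]>>CC[C@@:1]1(C=O)[C@H:6](Br)[CH:2]=[CH:3][CH2:4][CH2:8]1`. No bond is lost outright. C3-C2 rises to a double bond. C4-C3, C2-C6 and C8-C1 each drop to a single bond. C6 carries the bromine, and C1 carries the formyl group and an ethyl group. The product holds a ring of six atoms: C1, C6, C2, C3, C4 and C8.

As drawn, from left to right, this step is a Diels-Alder reaction.

I commit to one set of structures. The saddle point and the minima on both sides were optimised at B3LYP-D3(BJ)/def2-SVP in the gas phase. Every other level is a single point on those geometries. At the saddle point the reacting atoms form a ring of six atoms. That saddle point is endo, with formyl as the reference group, and s-cis.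

Three questions are open. How high is the barrier at the level of the geometries? What does each other level give? How far does each one stand from that starting value?

What follows is electronic energy at B3LYP-D3(BJ)/def2-SVP in the gas phase, with each barrier counted from the separated molecules, wherever nothing else is named. The calculation finds a barrier that comes to 10.3 kcal/mol above the separated molecules, in electronic energy at B3LYP-D3(BJ)/def2-SVP in the gas phase.

Now I go through the other levels, name by name. The first one brings a barrier that comes to 21.7 kcal/mol above the separated molecules, in electronic energy at B3LYP/def2-SVP//B3LYP-D3(BJ)/def2-SVP in the gas phase. Another basis set gives a barrier that comes to 10.0 kcal/mol above the separated molecules, in electronic energy at B3LYP-D3(BJ)/6-31G(d)//B3LYP-D3(BJ)/def2-SVP in the gas phase. Another functional on the original basis set yields a barrier that comes to 8.8 kcal/mol above the separated molecules, in electronic energy at PBE0-D3(BJ)/def2-SVP//B3LYP-D3(BJ)/def2-SVP in the gas phase. The last level I take has a barrier that comes to 18.4 kcal/mol above the separated molecules, in electronic energy at ωB97X-D/def2-TZVP//B3LYP-D3(BJ)/def2-SVP in the gas phase.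

Next I turn to the other end of the path. How much energy separates the product from the two starting molecules? I start with a reaction energy of -43.2 kcal/mol between the separate, relaxed molecules of the two sides, in electronic energy at B3LYP-D3(BJ)/def2-SVP in the gas phase. The next entry is a reaction energy of -31.2 kcal/mol between the separate, relaxed molecules of the two sides, in electronic energy at B3LYP/def2-SVP//B3LYP-D3(BJ)/def2-SVP in the gas phase. I write down a reaction energy of -43.4 kcal/mol between the separate, relaxed molecules of the two sides, in electronic energy at B3LYP-D3(BJ)/6-31G(d)//B3LYP-D3(BJ)/def2-SVP in the gas phase. Then comes a reaction energy of -52.6 kcal/mol between the separate, relaxed molecules of the two sides, in electronic energy at PBE0-D3(BJ)/def2-SVP//B3LYP-D3(BJ)/def2-SVP in the gas phase. I finish this list with a reaction energy of -42.4 kcal/mol between the separate, relaxed molecules of the two sides, in electronic energy at ωB97X-D/def2-TZVP//B3LYP-D3(BJ)/def2-SVP in the gas phase.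

Back to the barrier, and the last question, in the same order of levels. For the first level, from B3LYP-D3(BJ)/def2-SVP to B3LYP/def2-SVP//B3LYP-D3(BJ)/def2-SVP the barrier, counted from the separated molecules, rises by 11.4 kcal/mol; both barriers are in electronic energy in the gas phase. With the basis set swapped, from B3LYP-D3(BJ)/def2-SVP to B3LYP-D3(BJ)/6-31G(d)//B3LYP-D3(BJ)/def2-SVP the barrier, counted from the separated molecules, moves by 0.3 kcal/mol: the two values count as about the same; both barriers are in electronic energy in the gas phase. With the functional swapped, from B3LYP-D3(BJ)/def2-SVP to PBE0-D3(BJ)/def2-SVP//B3LYP-D3(BJ)/def2-SVP the barrier, counted from the separated molecules, falls by 1.5 kcal/mol; both barriers are in electronic energy in the gas phase. And for the final level, from B3LYP-D3(BJ)/def2-SVP to ωB97X-D/def2-TZVP//B3LYP-D3(BJ)/def2-SVP the barrier, counted from the separated molecules, rises by 8.1 kcal/mol; both barriers are in electronic energy in the gas phase.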